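In the reaction `c1ccc([N+:8](=[CH2:3])[O-:4])cc1.NC(=O)[CH:9]=[CH2:5]>>NC(=O)[C@H:9]1[CH2:3][N:8](c2ccccc2)[O:4][CH2:5]1` two new bonds have to be made: C3-C9 forms and O4-C5 forms. Nothing has to be broken outright: C3-N8 drops to a single bond and C9-C5 drops to a single bond. The left-hand structure is a nitrone. C3 is a methylene carbon joined by a double bond to N8; N8 carries a formal positive charge, a phenyl ring and O4, and O4 carries a formal negative charge. The three atoms C3, N8 and O4 make a chain, and its two ends, one carbon and one oxygen, are the atoms that receive the new bonds. The right-hand structure is an acrylamide: C5 is a terminal methylene carbon, C9 is its doubly bonded neighbour, and C9 bears a hydrogen and the primary amide group. The alkene offers two carbons to the two ends of the chain, and the labels state the pairing: C3 joins C9, the carbon with the amide group, and O4 joins C5, the terminal carbon. Tracing the atoms round the product gives C9, C3, N8, O4, C5 and back to C9, a five-membered ring with nitrogen and oxygen adjacent, an isoxazolidine. The product bears no formal charge at N8 or O4; the nitrogen-oxygen link of the nitrone remains, and N8 still carries the phenyl ring. The amide group stays on C9, now a ring carbon and a stereocentre, drawn as one configuration. All of these changes belong to the same step, and the saddle point of that step has the exo shape, with the amide carbonyl group s-trans to the reacting C9-C5 double bond.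

Energies are electronic, at B3LYP-D3(BJ)/def2-SVP; the barrier is counted from the complex of the two partners; each number in a solvent rests on single points at the gas-phase geometries and is set against the gas phase; 0.5 kcal/mol or less counts as about the same. The calculation gives this cycloaddition a barrier of 13.7 kcal/mol in the gas phase. With the conductor-like model, acetonitrile lowers the barrier by 0.1 kcal/mol; toluene lowers it by 0.1 kcal/mol: both count as about the same as in the gas phase. With SMD, acetonitrile lowers the barrier by 0.6 kcal/mol; toluene lowers it by 0.1 kcal/mol: the second counts as about the same as in the gas phase. The conductor-like model and SMD lie within 0.5 kcal/mol of each other in the barrier, for each solvent. The charges are IAO charges. The labelled atoms are, as drawn, C3, N8 and O4 of the nitrone and C5 and C9 of the acrylamide; at them C3-C9 and O4-C5 form, and C3-N8 and C9-C5 each drops to a single bond. At the transition state the labelled atoms bear 0.24 e less charge, signs aside, than at the reactant end of the path. In every 100 steps computed alike whose labelled atoms bear over 0.10 e less charge, signs aside, at the transition state, acetonitrile in the conductor-like model lowers the barrier in 31, raises it in 33 and leaves it about the same in 36: this step belongs to the 36 with about the same barrier; in SMD acetonitrile lowers this step's barrier.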